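`COC/[CH:1]=[CH:4]/[CH:2]=[CH2:7].C1COC([CH:5]=[O:9])O1`

I look at the two molecules as drawn. The chain runs C1, C4, C2, C7, with double bonds at C4-C1 and C7-C2. C1 carries a methoxymethyl group. C7 is a bare methylene end. C5 is an aldehyde carbon, and it carries a five-membered ring with two oxygens in it. O9 is the aldehyde oxygen. I write the step down: `COC/[CH:1]=[CH:4]/[CH:2]=[CH2:7].C1COC([CH:5]=[O:9])O1>>COC[C@H:1]1[CH:4]=[CH:2][CH2:7][C@H:5](C2OCCO2)[O:9]1`. As drawn, from left to right, this step is a hetero-Diels-Alder reaction of a diene with a heterodienophile.

Two bonds form: C7-C5 and C1-O9. C7-C2, C4-C1 and C5-O9 each drop to a single bond. C2-C4 rises to a double bond. The product ring holds six atoms, one of them oxygen.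

How high is the climb? The forecaster reasoned that the acetal oxygens would activate the aldehyde only modestly. The forecaster expected a barrier above that of an all-carbon dienophile because it mistakenly thought the carbonyl pi bond would take up the diene's electron density poorly, when in fact an aldehyde carbonyl is a better acceptor than a plain alkene. It reasoned that two substituents near the forming bonds would cost some energy and that the pull of the acetal would give part of it back. On the energy of the whole step, the forecaster reasoned that trading two pi bonds for two sigma bonds should release energy. It expected less release than with an all-carbon dienophile because the carbonyl pi bond would be strong. The forecaster thought dispersion between the two side groups would add a little.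

Now I need a number. The level is ωB97M-V/def2-TZVP//B3LYP-D3(BJ)/def2-SVP in the gas phase, the energies are given in electronic energy and a barrier is counted from the separated molecules, unless something else is named. The calculation gives a barrier of 15.4 kcal/mol above the separated molecules, in electronic energy at ωB97M-V/def2-TZVP//B3LYP-D3(BJ)/def2-SVP in the gas phase. The blind forecast of 26.0 kcal/mol for the barrier in electronic energy above the separated molecules at ωB97M-V/def2-TZVP//B3LYP-D3(BJ)/def2-SVP in the gas phase proved 10.6 kcal/mol too high.

That is one number for this saddle point, and I go through the others. First comes a barrier of 18.0 kcal/mol above the separated molecules, in electronic energy with zero-point energy at ωB97M-V/def2-TZVP//B3LYP-D3(BJ)/def2-SVP in the gas phase. The enthalpy of activation is the heat content of the saddle point minus that of the separated molecules, with zero-point and thermal energy included. Here I write a barrier of 16.9 kcal/mol above the separated molecules, in enthalpy at ωB97M-V/def2-TZVP//B3LYP-D3(BJ)/def2-SVP in the gas phase. Free energy takes over now, and I note a barrier of 32.3 kcal/mol above the separated molecules, in free energy (harmonic, 1 atm) at ωB97M-V/def2-TZVP//B3LYP-D3(BJ)/def2-SVP in the gas phase. Then I treat the low modes differently and get a barrier of 32.8 kcal/mol above the separated molecules, in free energy (low modes after Grimme, 1 atm) at ωB97M-V/def2-TZVP//B3LYP-D3(BJ)/def2-SVP in the gas phase. The standard state is the last switch. It brings a barrier of 30.4 kcal/mol above the separated molecules, in free energy (harmonic, 1 M) at ωB97M-V/def2-TZVP//B3LYP-D3(BJ)/def2-SVP in the gas phase. The same switch on the other treatment leaves a barrier of 30.9 kcal/mol above the separated molecules, in free energy (low modes after Grimme, 1 M) at ωB97M-V/def2-TZVP//B3LYP-D3(BJ)/def2-SVP in the gas phase.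

Now I keep the geometries and change the method. The barrier in electronic energy above the separated molecules in the gas phase, always with the saddle point and the minima on both sides as optimised at B3LYP-D3(BJ)/def2-SVP, comes to 8.4 kcal/mol at B3LYP-D3(BJ)/def2-SVP, 14.4 kcal/mol at B3LYP-D3(BJ)/def2-TZVP, 10.6 kcal/mol at M06-2X/6-31G(d), 11.9 kcal/mol at ωB97X-D/def2-SVP and 15.4 kcal/mol at ωB97M-V/def2-TZVP. I take the shifts one at a time. Set against B3LYP-D3(BJ)/def2-SVP, M06-2X/6-31G(d)//B3LYP-D3(BJ)/def2-SVP raises the barrier, counted from the separated molecules, by 2.2 kcal/mol; both barriers are in electronic energy in the gas phase. I move on to the next method. Set against B3LYP-D3(BJ)/def2-SVP, ωB97X-D/def2-SVP//B3LYP-D3(BJ)/def2-SVP raises the barrier, counted from the separated molecules, by 3.5 kcal/mol; both barriers are in electronic energy in the gas phase. One comparison remains. Set against B3LYP-D3(BJ)/def2-SVP, B3LYP-D3(BJ)/def2-TZVP//B3LYP-D3(BJ)/def2-SVP raises the barrier, counted from the separated molecules, by 6.0 kcal/mol; both barriers are in electronic energy in the gas phase.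

Where does the step lead? The step carries a -31.7 kcal/mol reaction energy between the separate, relaxed molecules of the two sides, in electronic energy at ωB97M-V/def2-TZVP//B3LYP-D3(BJ)/def2-SVP in the gas phase. The blind forecast of -18.0 kcal/mol for the reaction energy in electronic energy between the separate, relaxed molecules of the two sides at ωB97M-V/def2-TZVP//B3LYP-D3(BJ)/def2-SVP in the gas phase proved 13.7 kcal/mol too high. The path ends with a -27.3 kcal/mol reaction energy between the minima at the two ends of the path, in electronic energy at ωB97M-V/def2-TZVP//B3LYP-D3(BJ)/def2-SVP in the gas phase. The geometry's own method gives a -24.6 kcal/mol reaction energy between the minima at the two ends of the path, in electronic energy at B3LYP-D3(BJ)/def2-SVP in the gas phase.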